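On the drawing `O=[C:3]1[CH:2]=[CH:9][C@H:4]1c1ccco1>>O=[C:3]=[CH:2]/[CH:9]=[CH:4]/c1ccco1`, C4 carries a furan ring and one hydrogen, and next to it stands C3, the carbonyl carbon of the ketone. The ketone sits in a four-membered ring. The ring's double bond joins C2 and C9, and each of these two carbons bears one hydrogen.

As drawn, from left to right, this step is an electrocyclic ring opening of a cyclobutenone to a vinylketene.

Reading across the arrow, C3-C4 breaks and the ring opens. C2-C9 drops to a single bond, C3-C2 rises to a double bond and C9-C4 rises to a double bond. The carbonyl oxygen stays on C3, and the furan ring stays on C4, now at the end of an open chain.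

Anyone planning to use this ketone has three questions. How high is the barrier to opening the ring? What is the energy of the step as a whole? How far do those numbers differ from one level of theory to the next?

The saddle point and the minima on both sides were optimised at B3LYP-D3(BJ)/def2-SVP, and each further level below is a single point on those geometries. For the energies, the level is B3LYP-D3(BJ)/def2-SVP in the gas phase, the energies are given in electronic energy and a barrier is counted from the minimum at the reactant end of the path, unless something else is named. The calculation gives a barrier of 17.8 kcal/mol in electronic energy above the minimum at the reactant end of the path at B3LYP-D3(BJ)/def2-SVP in the gas phase. For the whole step it arrives at a reaction energy of -11.1 kcal/mol in electronic energy between the minima at the two ends of the path at B3LYP-D3(BJ)/def2-SVP in the gas phase.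

Now a second basis set: what does B3LYP-D3(BJ)/def2-TZVP make of these structures? Here the computed climb is a barrier of 16.4 kcal/mol in electronic energy above the minimum at the reactant end of the path at B3LYP-D3(BJ)/def2-TZVP//B3LYP-D3(BJ)/def2-SVP in the gas phase. The step itself carries a reaction energy of -12.9 kcal/mol in electronic energy between the minima at the two ends of the path at B3LYP-D3(BJ)/def2-TZVP//B3LYP-D3(BJ)/def2-SVP in the gas phase. In electronic energy in the gas phase, the change from B3LYP-D3(BJ)/def2-SVP to B3LYP-D3(BJ)/def2-TZVP//B3LYP-D3(BJ)/def2-SVP lowers the barrier, counted from the minimum at the reactant end of the path, by 1.4 kcal/mol.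

Which numbers belong to B3LYP/6-31G(d)? The computed answer for the climb is a barrier of 18.0 kcal/mol in electronic energy above the minimum at the reactant end of the path at B3LYP/6-31G(d)//B3LYP-D3(BJ)/def2-SVP in the gas phase. For the step as a whole, the result is a reaction energy of -10.0 kcal/mol in electronic energy between the minima at the two ends of the path at B3LYP/6-31G(d)//B3LYP-D3(BJ)/def2-SVP in the gas phase. In electronic energy in the gas phase, the change from B3LYP-D3(BJ)/def2-SVP to B3LYP/6-31G(d)//B3LYP-D3(BJ)/def2-SVP moves the barrier, counted from the minimum at the reactant end of the path, by 0.2 kcal/mol: the two values count as about the same.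

Last comes M06-2X/6-311+G(d,p), with the same two questions: how high, and what energy for the step? This single point gives a barrier of 21.7 kcal/mol in electronic energy above the minimum at the reactant end of the path at M06-2X/6-311+G(d,p)//B3LYP-D3(BJ)/def2-SVP in the gas phase. Across the step it has a reaction energy of -8.2 kcal/mol in electronic energy between the minima at the two ends of the path at M06-2X/6-311+G(d,p)//B3LYP-D3(BJ)/def2-SVP in the gas phase. In electronic energy in the gas phase, the change from B3LYP-D3(BJ)/def2-SVP to M06-2X/6-311+G(d,p)//B3LYP-D3(BJ)/def2-SVP raises the barrier, counted from the minimum at the reactant end of the path, by 3.9 kcal/mol.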